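Start with the one substituent: in `Cl[C:2]([CH2:4][CH2:3][CH:9]=[CH2:5])=[CH2:7]>>Cl[C:2](=[CH2:4])[CH2:7][CH2:5][CH:9]=[CH2:3]` a chlorine sits on C2, a reacting atom, and the other five reacting carbons bear hydrogen and no other substituent. The step drawn here, read from left to right, is a Cope rearrangement.

What is the reactant? It is a chain of six carbons with a double bond at each end. C2 is the inner carbon of one double bond, C2-C7, and C7 is its methylene end. Follow the chain from C2 and you pass through two methylene groups, C4 and C3, to reach C9, a carbon with one hydrogen. C9 is double-bonded to C5, the other methylene end. You can see that C3-C4 is the single bond in the middle of the chain, flanked by the two alkene units.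

Which bonds change? One bond forms and one breaks: C5-C7 forms, joining the two methylene ends, and C3-C4 breaks. The four bonds between them change order. C5-C9 drops to a single bond, and so does C2-C7. C9-C3 rises to a double bond, and so does C4-C2. At the saddle point the reacting atoms form a ring of six atoms, in a chair.

What is new in the product? C7 and C5 are now the two linked methylene groups of the chain, C4 is the methylene end on C2, and C3 is the methylene end on C9. The chlorine stays on C2, and C9 keeps its one hydrogen. Read without the labels, the product is the same compound, `C=CCCC(=C)Cl`.

On geometries from B3LYP-D3(BJ)/def2-SVP throughout: electronic energies in the gas phase, with barriers from the reactant at its lowest located minimum. 31.2 kcal/mol at B3LYP-D3(BJ)/def2-SVP, 31.9 kcal/mol at B3LYP-D3(BJ)/def2-TZVP: this step's barrier moves by +0.7 kcal/mol between the two. In its class, 506 steps computed alike, the same change comes to -0.3 kcal/mol in the median and to between -1.0 kcal/mol and +0.7 kcal/mol in eight of ten: this step lies at the upper edge of that span. The class's median move, -0.3 kcal/mol, is small: what counts on a next step of this class computed alike is the allowance: the barrier at B3LYP-D3(BJ)/def2-SVP with the median added came within 1.0 kcal/mol of the barrier at B3LYP-D3(BJ)/def2-TZVP in eight of ten or more of these steps. For this step too the sum came within the allowance: 30.9 kcal/mol, 1.0 kcal/mol from its barrier at B3LYP-D3(BJ)/def2-TZVP.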